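The reactant `C[C:5](=O)[C@H:6](C)[C:1](=O)[NH2:7]` carries two carbonyl groups on one carbon. C6 bears a methyl group and a hydrogen, and it is bonded both to the acetyl carbon C5 and to the amide carbon C1. C5 holds a methyl group and a carbonyl oxygen; C1 holds a carbonyl oxygen and the amino nitrogen N7. The products are `C[CH:6]=[C:1]=O` and `C[C:5](=O)[NH2:7]`, so the amino group ends on the other carbonyl carbon, and the carbon chain is cut at C6.

Reading the two sides against each other gives the bonds that must change. C5-N7 forms. C6-C5 breaks. C1-N7 breaks. C6-C1 rises to a double bond, which leaves C1 doubly bonded to C6 and to its oxygen. The four atoms C5, C6, C1 and N7 are all that take part, and at the saddle point the reacting atoms form a ring of four atoms. The hydrogen on C6 and the two hydrogens on N7 stay where they are drawn.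

The saddle point and the minima on both sides of it were optimised at B3LYP-D3(BJ)/def2-SVP; the other levels considered are single points on those geometries. Two questions are then open. How high is the barrier of this exchange at the level of the geometries? How much does that number move when the same stationary points are evaluated with the two other functionals in the triple-zeta basis?

A word on convention comes ahead of the values: energies are given in electronic energy at B3LYP-D3(BJ)/def2-SVP in the gas phase, unless something else is named, and a barrier is counted from the minimum at the reactant end of the path. For the climb to the four-membered saddle point the calculation gives a barrier of 58.5 kcal/mol in electronic energy above the minimum at the reactant end of the path at B3LYP-D3(BJ)/def2-SVP in the gas phase. The single points with the next functional yield a barrier of 60.7 kcal/mol in electronic energy above the minimum at the reactant end of the path at M06-2X/def2-TZVP//B3LYP-D3(BJ)/def2-SVP in the gas phase. With the remaining functional the calculation gives a barrier of 61.6 kcal/mol in electronic energy above the minimum at the reactant end of the path at ωB97M-V/def2-TZVP//B3LYP-D3(BJ)/def2-SVP in the gas phase.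

The energy of the product side relative to the reactant side is a separate matter. At the level of the geometries the calculation gives a reaction energy of 26.7 kcal/mol in electronic energy between the minima at the two ends of the path at B3LYP-D3(BJ)/def2-SVP in the gas phase. The two sets of single points give, in turn, a reaction energy of 24.8 kcal/mol in electronic energy between the minima at the two ends of the path at M06-2X/def2-TZVP//B3LYP-D3(BJ)/def2-SVP in the gas phase and a reaction energy of 25.8 kcal/mol in electronic energy between the minima at the two ends of the path at ωB97M-V/def2-TZVP//B3LYP-D3(BJ)/def2-SVP in the gas phase.

What remains is the shift of the barrier against the level of the geometries, taken in the same order. According to the calculation, going from B3LYP-D3(BJ)/def2-SVP to M06-2X/def2-TZVP//B3LYP-D3(BJ)/def2-SVP, in electronic energy in the gas phase, raises the barrier, counted from the minimum at the reactant end of the path, by 2.2 kcal/mol. Likewise, going from B3LYP-D3(BJ)/def2-SVP to ωB97M-V/def2-TZVP//B3LYP-D3(BJ)/def2-SVP, in electronic energy in the gas phase, raises the barrier, counted from the minimum at the reactant end of the path, by 3.1 kcal/mol.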